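`C[C:7]1=[C:8](c2ccco2)[CH2:6][S:4](=O)(=O)[CH2:1]1`

When the group on C8 of a cyclic sulfone is exchanged, what happens to the two carbon-sulfur bonds that break as sulfur dioxide leaves? The pair consists of the 2-furyl member, `CC1=C(c2ccco2)CS(=O)(=O)C1`, and the fluoro member, `CC1=C(F)CS(=O)(=O)C1`, and the step can be read from the labelled reaction of the 2-furyl member: `C[C:7]1=[C:8](c2ccco2)[CH2:6][S:4](=O)(=O)[CH2:1]1>>C[C:7]([C:8](c1ccco1)=[CH2:6])=[CH2:1].O=[S:4]=O`. Each reactant is a five-membered ring. Sulfur S4 carries two oxygens and is bonded to the methylene carbons C1 and C6; C1 is bonded to C7, which bears a methyl group, C6 is bonded to C8, which bears the group that varies, and C7 and C8 share the double bond of the ring. In this step C6-S4 and C1-S4 break, C6-C8 rises to a double bond, C7-C1 rises to a double bond, and C8-C7 drops to a single bond. The exchanged group sits on a reacting atom: two bonds of C8 change order, and C8 is directly bonded to C6, one end of a breaking bond. C1, the carbon of the other breaking bond, is reached from C8 through C7.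

Three questions stand open. How high is the barrier in each member? Do the two breaking bonds stretch alike at the transition state, or does the bond beside the exchanged group behave differently from the other? And does anything at the transition state go along with the barrier?

Unless something else is named, an energy here is an electronic energy at ωB97M-V/def2-TZVP on geometries from B3LYP-D3(BJ)/def2-SVP in the gas phase, and a barrier is counted from the reactant at its lowest located minimum. In the calculation, going from the fluoro member to the 2-furyl member raises the barrier in electronic energy above the reactant at its lowest located minimum at ωB97M-V/def2-TZVP//B3LYP-D3(BJ)/def2-SVP in the gas phase by 3.4 kcal/mol, from 33.9 kcal/mol to 37.3 kcal/mol.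

The saddle points come next, beginning with the bond whose carbon is attached to C8. For this bond, C6-S4 at the transition state of the fluoro member, 2.22 Å, is longer than that bond at the transition state of the 2-furyl member, 2.09 Å. The bond on the other side of the sulfur is the one to set beside it: C1-S4 at the transition state of the fluoro member, 2.35 Å, is shorter than that bond at the transition state of the 2-furyl member, 2.52 Å. Read inside each member, C1-S4 at the transition state of the 2-furyl member, 2.52 Å, is longer than C6-S4, 2.09 Å, and C6-S4 at the transition state of the fluoro member, 2.22 Å, is shorter than C1-S4, 2.35 Å.

How far have the bonds changed? By bond order is meant the Wiberg bond order in the IAO basis, at B3LYP-D3(BJ)/def2-SVP. On that measure, the mean share of their change in bond order that the two breaking bonds have made at the transition state of the fluoro member, 52%, and that at the transition state of the 2-furyl member, 53%, are about the same. Inside the 2-furyl member, at the transition state of the 2-furyl member, C6-S4 is less advanced than C1-S4. How evenly do the two bonds change in each member? The synchronicity at the transition state of the fluoro member, 0.93, is larger than that at the transition state of the 2-furyl member, 0.72. As for the place on the path, the transition state is central in both members.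

Where does the step end? The products are sulfur dioxide and a diene, `C=C(C)C(=C)c1ccco1` from the 2-furyl member and `C=C(C)C(=C)F` from the fluoro member. For the two sides of the step, the reaction energy in electronic energy between the separate, relaxed molecules of the two sides at ωB97M-V/def2-TZVP//B3LYP-D3(BJ)/def2-SVP in the gas phase for the 2-furyl member, 20.4 kcal/mol, is higher than that for the fluoro member, 15.1 kcal/mol.

And the C1-S4 distance at the transition state, does it go along with the barrier in this pair?

In this pair the lower barrier in electronic energy above the reactant at its lowest located minimum at ωB97M-V/def2-TZVP//B3LYP-D3(BJ)/def2-SVP in the gas phase goes with the shorter C1-S4 distance at the transition state.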